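In the pyridine `CC(=O)c1cc[n:9]cc1`, the reacting atom is the ring nitrogen N9: its neighbours are two ring carbons, it carries no hydrogen and no formal charge, and an acetyl group stands on the ring carbon opposite it. In the dioxirane `C[C:6]1(C(F)(F)F)[O:3][O:4]1`, a three-membered ring joins C6, O3 and O4, and C6 also bears a methyl group and a trifluoromethyl group. The step as drawn is `CC(=O)c1cc[n:9]cc1.C[C:6]1(C(F)(F)F)[O:3][O:4]1>>CC(=O)c1cc[n+:9]([O-:3])cc1.C[C:6](C(F)(F)F)=[O:4]`. As drawn, from left to right, this step is an oxidation of a pyridine at nitrogen to its N-oxide by a dioxirane. On the reactant side, O3 has two partners, O4 and C6, and C6 has four neighbours: O3, O4 and the carbons of its two groups. O3 passes from the dioxirane to the pyridine and leaves both of those partners. N9-O3 is the new bond on the product side. O3-O4 breaks, and O3-C6 breaks, which opens the three-membered ring. O4-C6 rises to a double bond. One product is the N-oxide `CC(=O)c1cc[n+:9]([O-:3])cc1`, in which N9 has three neighbours, the two ring carbons and O3, and carries a formal positive charge. O3 is bonded to N9 alone and carries a formal negative charge. The other product is the ketone `C[C:6](C(F)(F)F)=[O:4]`, with C6 as its carbonyl carbon and O4 as its carbonyl oxygen; the methyl and trifluoromethyl groups flank that carbonyl carbon, and this molecule carries no formal charge. By reaction energy is meant the difference between the separate, relaxed molecules of the two sides; one set of geometries, optimised at B3LYP-D3(BJ)/def2-SVP, serves both levels; the energies are electronic, in the gas phase. The reaction energy of this step is -36.5 kcal/mol at B3LYP/def2-SVP, -36.8 kcal/mol at B3LYP-D3(BJ)/def2-SVP: the reaction energy shifts by -0.3 kcal/mol. Within the class, over 36 counted steps, the same change of level shifts the reaction energy by -0.7 kcal/mol in the median, by -1.3 kcal/mol to -0.3 kcal/mol in eight of ten; among those counted, this step lies at the upper end of that span. Given a further step of the class, take 0.7 kcal/mol off its reaction energy at B3LYP/def2-SVP to estimate the one at B3LYP-D3(BJ)/def2-SVP, allowing 0.6 kcal/mol, as far as that span reaches from the median; it is the shift's spread that the margin measures: how near either level comes to the true value is another matter; a margin of more than half the median (0.6 kcal/mol on 0.7 kcal/mol) leaves the sign of the shift settled in eight cases of ten and its size open between -1.3 kcal/mol and -0.3 kcal/mol: what carries over is which way, not how far. Applied to this step, the rule turns -36.5 kcal/mol into -37.2 kcal/mol (less 0.7 kcal/mol); at B3LYP-D3(BJ)/def2-SVP the calculation gives -36.8 kcal/mol; the two values lie 0.4 kcal/mol apart, inside the margin; the rule aside, only 0.3 kcal/mol separates the value at B3LYP/def2-SVP from the value at B3LYP-D3(BJ)/def2-SVP: the estimate lies further off than that. B3LYP-D3(BJ)/def2-SVP puts this step's reaction energy too low: on the same geometries ωB97M-V/def2-TZVP gives -29.5 kcal/mol.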